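`O[C:8]1=[CH:1]O[CH2:3][CH2:6][NH:5]1`

A hydroxyl group on C8, the ring oxygen on C1 and C3, and the ring nitrogen N5 on C8 and C6 are what the drawing places at the reacting atoms of `O[C:8]1=[CH:1]O[CH2:3][CH2:6][NH:5]1>>O/[C:8]([C@@H:1]1O[CH2:3]1)=[NH+:5]/[CH2-:6]`. A carbon-carbon bond forms, a carbon-carbon bond breaks, a carbon-nitrogen single bond becomes a double bond and a carbon-carbon double bond becomes a single bond: this step and the other members of its class, steps that start from one molecule, taken from a public data set and computed anew, share this pattern of bonds. The class takes in which changing bonds share an atom and leaves out all else in a structure; in size the members go up to 9 non-hydrogen atoms. The reactant is a neutral six-membered ring of C8, C1, the oxygen, C3, C6 and N5, with C8-C1 as its one double bond and the two methylene carbons C3 and C6 side by side. C1 and N5 each carry one hydrogen, and C8 carries none. In the step, the C3-C6 bond breaks, which opens the six-membered ring, and the C3-C1 bond forms. The oxygen between C1 and C3 now stands in a new three-membered ring with these two carbons. The C8-C1 bond drops to a single bond, and C1 is a stereocentre as drawn, bearing hydrogen, the ring oxygen, C3 and C8. C8 is a substituent on the new ring, with its hydroxyl group and a double bond to N5. N5 bears a positive formal charge, and C6, a terminal methylene end on N5, bears a negative formal charge. Barriers from the minimum at the reactant end of the path, in electronic energy, in the gas phase, on geometries optimised at B3LYP-D3(BJ)/def2-SVP. This step's barrier is 86.8 kcal/mol at B3LYP-D3(BJ)/def2-SVP and 91.8 kcal/mol at ωB97M-V/def2-TZVP: it moves by +5.0 kcal/mol. The 38 steps of its class computed alike show +5.1 kcal/mol in the median for that change, eight of ten between +2.8 kcal/mol and +7.4 kcal/mol: this step lies inside that span. For a next step of this class computed alike, add the class's median to its barrier at B3LYP-D3(BJ)/def2-SVP and allow 2.3 kcal/mol either way for the barrier at ωB97M-V/def2-TZVP: of the steps counted, eight of ten or more bear that out. This step itself: 86.8 kcal/mol at B3LYP-D3(BJ)/def2-SVP against 91.8 kcal/mol at ωB97M-V/def2-TZVP, 5.0 kcal/mol apart; with the median added 91.9 kcal/mol, 0.1 kcal/mol apart: within the allowance. The 38 steps counted include this step.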